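`[H]/N=C1/[C@@H]2C[C@@H:1]2[CH2:9][O:2]1`

Let me list the bonds. C9-C1 breaks. C9-H9 breaks. C1-H9 forms. That, with O2-C9 rising to a double bond, is the whole job, as far as the drawing goes.

Now the structures. The reactant is `[H]/N=C1/[C@@H]2C[C@@H:1]2[CH2:9][O:2]1`. It holds a cyclopropane joined along one edge to a five-membered ring. That ring contains O2, the methylene carbon C9, and the carbon that bears the imine nitrogen. C1 is a ring-fusion carbon, bonded to C9. O2 is bonded to C9 as well.

I cut C9-C1, and the five-membered ring is open. H9 leaves C9 and lands on C1, the very atom C9 has let go of. I keep the cyclopropane as it is. C1 is now a plain ring carbon with the former H9 on it. C9 is left with one hydrogen and one neighbour, O2. The product is `[H]/N=C(/C1C[CH2:1]1)[O+:2]=[CH-:9]`. It is drawn with a positive charge on O2 and a negative charge on C9. O2-C9 rises to a double bond.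

What does the saddle point look like? C1, C9 and H9 form a three-membered ring there. O2-C9 lies outside that ring.

The geometries of the saddle point and of the minima on both sides come from B3LYP-D3(BJ)/def2-SVP. Every other level is a single point on them.

My questions are these. How high is the barrier at the level of the geometries? What does the dispersion term do to it? What does the other level give? How does the reaction energy come out?

A convention before any energy: unless something else is named, an energy here is an electronic energy at B3LYP-D3(BJ)/def2-SVP in the gas phase, and a barrier is counted from the minimum at the reactant end of the path.

For the climb, keeping the structures of the saddle point and of the minima on both sides as B3LYP-D3(BJ)/def2-SVP gave them, the barrier in electronic energy above the minimum at the reactant end of the path in the gas phase is 90.7 kcal/mol at B3LYP-D3(BJ)/def2-SVP, 91.1 kcal/mol at B3LYP/def2-SVP and 93.2 kcal/mol at M06-2X/def2-TZVP.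

I take the dispersion term by itself: at B3LYP-D3(BJ)/def2-SVP, in electronic energy, the D3(BJ) dispersion term moves the barrier, counted from the minimum at the reactant end of the path, by 0.5 kcal/mol, which counts as about the same.

Then the other level: in electronic energy in the gas phase, the change from B3LYP-D3(BJ)/def2-SVP to M06-2X/def2-TZVP//B3LYP-D3(BJ)/def2-SVP raises the barrier, counted from the minimum at the reactant end of the path, by 2.5 kcal/mol.

Now the product end. With the geometries' own level I get a 75.4 kcal/mol reaction energy in electronic energy between the minima at the two ends of the path at B3LYP-D3(BJ)/def2-SVP in the gas phase.

Next stands a 74.8 kcal/mol reaction energy in electronic energy between the minima at the two ends of the path at B3LYP/def2-SVP//B3LYP-D3(BJ)/def2-SVP in the gas phase.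

The remaining single point yields a 76.6 kcal/mol reaction energy in electronic energy between the minima at the two ends of the path at M06-2X/def2-TZVP//B3LYP-D3(BJ)/def2-SVP in the gas phase.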